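For the step `CO[C:3]1=[CH:9][CH:5]=[CH:2]C1.N#C[C:6]#[C:4]C#N>>CO[C@:3]12C[C@H:2]([CH:5]=[CH:9]1)[C:4](C#N)=[C:6]2C#N`, which bonds change between which atoms, how high is its barrier, and what is to be allowed for on a next step of its class?

On the five-membered ring of `CO[C:3]1=[CH:9][CH:5]=[CH:2]C1`, a methoxy group sits on C3, while C9, C5 and C2 each bear one hydrogen. The ring's one methylene group links C3 and C2 and stands outside the reacting atoms. The two ring double bonds are C3-C9 and C5-C2, joined through the single bond C9-C5, which makes C3 and C2 the two ends of the diene. In `N#C[C:6]#[C:4]C#N`, each end of the triple bond C6-C4 bears a cyano group. As drawn, from left to right, this step is a Diels-Alder reaction with an alkyne as the dienophile.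

The end with the methoxy group pairs with C6, and the end with the hydrogen pairs with C4: C3-C6 forms and C2-C4 forms, two new carbon-carbon bonds. C3-C9 drops to a single bond, and C5-C2 drops to a single bond. C9-C5 rises to a double bond. C6-C4, triple as drawn, drops to a double bond. At the transition state the reacting atoms C3, C9, C5, C2, C4 and C6 form a ring of six atoms. The product `CO[C@@:3]12[CH:9]=[CH:5][C@@H:2](C1)[C:4](C#N)=[C:6]2C#N` has a norbornadiene skeleton, with the methylene group as the bridge between C3 and C2. C3 now bears the methoxy group and C6, C2 bears its hydrogen and C4, and a cyano group stays on each of C4 and C6, while C9 and C5 each keep their hydrogen.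

Electronic energies in the gas phase, barriers from the separated molecules; both levels on geometries from B3LYP-D3(BJ)/def2-SVP. This step's barrier reads 2.2 kcal/mol at B3LYP-D3(BJ)/def2-SVP and 4.5 kcal/mol at B3LYP-D3(BJ)/def2-TZVP, a move by +2.3 kcal/mol. Eight of ten of the 78 steps of its class computed alike show a move between +1.6 kcal/mol and +3.1 kcal/mol, with a median of +2.5 kcal/mol: this step lies inside that span. Add the class's median to a barrier at B3LYP-D3(BJ)/def2-SVP: in eight of ten or more of these steps the sum lay within 0.9 kcal/mol of the barrier at B3LYP-D3(BJ)/def2-TZVP; on a next step of the class allow for as much. This step's own sum, 4.7 kcal/mol, misses its barrier at B3LYP-D3(BJ)/def2-TZVP by 0.2 kcal/mol: within the allowance; without the median added the miss is 2.3 kcal/mol; this step is itself among the 78 steps counted.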